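`C/[N+:4]([CH2-:9])=[CH:1]\C#N.C[C:5](C=O)=[CH2:2]>>C[N:4]1[CH2:9][C@:5](C)(C=O)[CH2:2][C@H:1]1C#N`

`C/[N+:4]([CH2-:9])=[CH:1]\C#N.C[C:5](C#N)=[CH2:2]>>C[N:4]1[CH2:9][C@:5](C)(C#N)[CH2:2][C@H:1]1C#N`

The pair shown is made of two reactions of a single class: from left to right as drawn, a 1,3-dipolar cycloaddition of an azomethine ylide to an alkene each time.

The single change between the two reactions is the group on C5: the formyl member carries a formyl group there, the cyano member a cyano group. On the left-hand side of each reaction stand two separate molecules. One is the azomethine ylide, shared by both members: N4 bears a methyl group and a positive charge, and it is double-bonded to C1, which carries a cyano group, and singly bonded to C9, a methylene end with a negative charge. The other is the alkene, in which the terminal carbon C2 is double-bonded to C5, and C5 bears a methyl group and the changed group. On the right-hand side of each reaction stands one neutral molecule, a five-membered ring of N4, C9, C5, C2 and C1. That ring has two new bonds, C1-C2 and C9-C5, and the two charges are gone. C2-C5 drops to a single bond, and C1-N4 drops to a single bond. No pair of atoms joined on the left-hand side is separated on the right-hand side. The changed group sits directly on C5, an atom whose bonds change, on both sides: on an alkene carbon at the left, on a ring carbon at the right.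

The level B3LYP-D3(BJ)/def2-SVP and electronic energy are common to the four reaction energies; reactants and products keep their gas-phase structures, and the solvent model is applied to these in a single-point calculation; a reaction energy is, for both members, the difference between the separate, relaxed molecules of the two sides, left-hand side subtracted from right-hand side; lower means more negative or less positive, and a lower member is named only where the two differ by more than 1.0 kcal/mol.

The formyl member's reaction energy in the gas phase amounts to -52.2 kcal/mol, the cyano member's to -54.0 kcal/mol; the two differ by 1.8 kcal/mol, with the cyano member the lower.

Taken in a conductor-like polarizable continuum model of acetonitrile, the reaction energy is -47.4 kcal/mol in the formyl member's case and -49.5 kcal/mol in the cyano member's: the cyano member is lower in reaction energy by 2.1 kcal/mol.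

On paper, the cyano member's reaction forwards and the formyl member's backwards add up to an exchange, whose energy is the cyano member's reaction energy less the formyl member's.

Between the gas phase and the conductor-like model of acetonitrile the shifts in reaction energy are +4.8 kcal/mol for the formyl member, +4.5 kcal/mol for the cyano member; the difference reads -1.8 kcal/mol in the gas phase and -2.1 kcal/mol in the conductor-like model of acetonitrile and so changes by 0.3 kcal/mol.

For 381 pairs from 354 reactions of the class, the median sizes are 4.3 kcal/mol for the shift of a reaction energy and 0.5 kcal/mol for the change of a difference; in eight pairs out of ten the change stays at 1.0 kcal/mol or less; a lower member is named in the gas phase in 298 pairs; in the conductor-like model of acetonitrile that member stays lower in 280, gives way in none, and the call is too close in 18; that count includes this pair.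

Looking ahead to the next pair of this class, estimate the difference in the conductor-like model of acetonitrile by the one in the gas phase; eight times out of ten the two lie within 1.0 kcal/mol; the lower member stays the lower in 280 of 298 pairs that can be ranked; for a single reaction energy the median shift is 4.3 kcal/mol, two times the difference's 0.5 kcal/mol or more; what is measured is the change of medium, not the error of the continuum model.

For this pair the rule is off by 0.3 kcal/mol, a miss within the 1.0 kcal/mol that covers eight pairs in ten; and the cyano member keeps the lower reaction energy from the gas phase to the conductor-like model of acetonitrile.

How often such an estimate holds was counted on some computed cases of the class; for further cases it may hold less often.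

B3LYP-D3(BJ)/def2-SVP puts the gas-phase reaction energies too high: on the same geometries ωB97M-V/def2-TZVP gives -60.8 kcal/mol for the formyl member and -63.0 kcal/mol for the cyano member.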